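Two reactions go on the board today, `C/[C:1]([C:5]#N)=[CH:3]/[CH:9]=O>>C[C:1]#[CH:3].N#[C:5][CH:9]=O` and `C=[CH:13][C:6](C)(N)[CH:12](N)[NH2:10]>>C=[C:13]=[C:6](C)N.[H]/[N:10]=[CH:12]\N.[H][H]`, and we call them the first reaction and the second reaction, in that order. Of the cyano enal that comes apart into propyne and formyl cyanide and the vinyl triamine that sheds molecular hydrogen, which stands at the higher barrier in electronic energy, and is it still the higher one once we reach the free energy?

We take the first reaction and read it slowly, atom by atom. The chain starts at a methyl group on C1. C1 also bears the cyano group, whose carbon is C5, and C1 is double-bonded to C3. C3 carries one hydrogen and the aldehyde carbon C9, and C9 holds its oxygen and its own hydrogen. Now the changes, which the labels make plain. C1-C5 breaks, C9-C3 breaks, and C9-C5 forms. The cyano group starts on C1 and ends on C9, and its carbon-nitrogen triple bond stands unchanged on both sides. At the transition state the reacting atoms form a ring of four, running from C1 to C3 to C9 to C5 and back to C1. On the product side C1 and C3 stay joined to each other, with the methyl group still on C1 and the hydrogen still on C3. The double bond C1-C3 of the start stands there as a triple bond, and that is propyne. The other product is formyl cyanide, in which C5 and C9 are joined: a cyano group on an aldehyde carbon, where at the start the aldehyde carbon stood on C3. Every hydrogen in this drawing sits on carbon, in the methyl group, on C3 and on C9, and each one stays on its carbon.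

Then the second reaction, atom by atom again. Its centre is C6, a saturated carbon bearing a methyl group, an amino group, the vinyl group through C13, and C12. C12 carries one hydrogen, an amino group and a further amino group whose nitrogen is N10. Two hydrogens are named after the atoms they start on: H13 sits on C13, the inner carbon of the vinyl group, and H10 sits on N10. Three bonds break here: C13-H13, N10-H10 and C6-C12. One bond forms, H10-H13, and it makes molecular hydrogen. The reacting atoms at the transition state form a ring of six: H13, C13, C6, C12, N10 and H10. C6-C13 rises to a double bond. The vinyl group's own double bond stays in place, and the product carrying C13 and C6 is an allene with the methyl and amino groups on C6. C12-N10 rises to a double bond too, and the fragment holding C12 and N10 is formamidine, with the other amino group still on C12. The unnamed hydrogens sit on the methyl group, the vinyl group, C12 and the amino nitrogens, and they stay where they are drawn.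

Now we lay the two drawings side by side. In each, a single bond between two carbons breaks, and each ends with a new carbon-carbon multiple bond: a triple bond in propyne, a cumulated pair of double bonds in the allene. In each, the reacting atoms close a ring. The two differ in much else. The first reaction starts from a molecule with a cyano group and an aldehyde group on a double bond, and the second reaction from one with three amino groups and a vinyl group on a saturated core. In the first reaction every atom of the ring is carbon; in the second reaction the ring holds three carbons, one nitrogen and two hydrogens. A carbon group changes its place in the first reaction, and two hydrogens leave their atoms and meet in the second reaction.

Across the two drawings, one or more of the bonds that form or break in the second reaction end at a hydrogen atom, in the first reaction none does; both start from one molecule and end as more than one; the two are paired because their electronic barriers lie within 5.0 kcal/mol, their heavy atoms within three, they share no molecule and are not of one class.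

Each barrier is counted from the minimum at the reactant end of the path; all stand at ωB97M-V/def2-TZVP on geometries from B3LYP-D3(BJ)/def2-SVP in the gas phase. A frequency calculation at B3LYP-D3(BJ)/def2-SVP gives the zero-point and thermal terms; the temperature is 298.15 K.

The barrier of the first reaction, kind by kind, in kcal/mol: 93.6 (electronic energy), 90.1 (with zero-point energy), 90.2 (enthalpy), 90.1 (free energy, harmonic, 1 atm), 90.1 (free energy, low modes after Grimme, 1 M). For the second reaction, in kcal/mol: 95.2 in electronic energy, 86.9 with zero-point energy, 87.2 as an enthalpy, 86.3 as a free energy (harmonic, 1 atm), 86.3 as a free energy (low modes after Grimme, 1 M).

From 1 atm to 1 M neither free-energy barrier moves: in each reaction one species becomes one saddle point. The low modes' treatment after Grimme moves the first reaction's barrier by 0.0 and the second's by 0.0 kcal/mol in the last step, apart from the standard state.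

In electronic energy the second reaction's barrier is the higher by 1.6 kcal/mol; in free energy (low modes after Grimme, 1 M) the first reaction's is, by 3.8 kcal/mol: the order has turned round. Step by step, the first reaction's barrier less the second's changes by +4.8 with zero-point energy, by -0.2 on the way to enthalpy, by +0.8 on the way to free energy and by 0.0 kcal/mol in the last step; a plus raises the first reaction's barrier against the second's. No other step moves the gap as far as zero-point energy does; that step leads in 81 of every 100 pairs of this kind (a hydrogen at the changing bonds in one reaction alone; both from one molecule to more than one) chosen as this one is, computed alike, in which one step leads at all. Zero-point energy shifts the second reaction's barrier by -8.3 and the first reaction's by -3.5 kcal/mol; the lower of the two steps is the second reaction's.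

Back at the drawing, the bond C13-H13 sits on the vinyl carbon that hangs from C6.

Counted off the drawings, the first reaction has five bonds to hydrogen at its start and the second thirteen. Above 2,500 cm-1 the first reaction has five modes in the reactant and five at the saddle point, the second thirteen and eleven; in both the first count equals the number of bonds to hydrogen atoms; the second reaction has two such modes fewer at its saddle point and two bonds to hydrogen that break, C13-H13 and N10-H10; the first reaction has none fewer and none that breaks. The modes above 2,500 cm-1 move the first reaction's barrier by +0.2 and the second's by -10.1 kcal/mol: the second reaction's part is the lower; all other modes together move the first's by -3.7 and the second's by +1.8 kcal/mol. In this pair, as in 82 of 100 of its kind, the lower zero-point step is that of the reaction with a hydrogen among the atoms whose bonds form or break; here every pair of the kind is counted, whichever step leads, and only the two zero-point steps are compared. The modes above 2,500 cm-1 are the stretches of the bonds to hydrogen; in the second reaction the two bonds to hydrogen that break have no such stretch at the saddle point, and these stretches' zero-point energy comes off the barrier; all other modes together close again 5.5 kcal/mol of the gap of 10.3 kcal/mol that the modes above 2,500 cm-1 put between the two zero-point steps.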